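The step `C[N+:9](=[CH2:8])[N-:5]C(=O)C(F)(F)F.CO[C:1](C)=[CH2:3]>>CO[C@:1]1(C)[CH2:8][N:9](C)[N:5](C(=O)C(F)(F)F)[CH2:3]1` has two bonds to make, C8-C1 and N5-C3. In the same step, C8-N9 drops to a single bond and C1-C3 drops to a single bond.

On the left, N9 carries a positive formal charge and a methyl group, and C8 is the methylene end joined to it. Its neighbour N5 carries a negative formal charge and a carbonyl group that bears the trifluoromethyl group. The alkene brings C1, which holds a methoxy group and a methyl group, and C3, its methylene end. The new bonds pair C8 with the substituted C1, and N5 with the methylene C3. The product carries a five-membered ring and no formal charges.

The step drawn here, read from left to right, is a 1,3-dipolar cycloaddition of an azomethine imine to an alkene.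

How high is the saddle point between these two ends? Any answer has to state its terms. What follows is electronic energy at ωB97M-V/def2-TZVP on geometries from B3LYP-D3(BJ)/def2-SVP in the gas phase wherever nothing else is named, with each barrier counted from the separated molecules. The saddle point on this path has the endo shape. Endo and exo go by the alkene's methyl group here, and not by its ether group. The calculation gives this endo saddle point a barrier in electronic energy above the separated molecules at ωB97M-V/def2-TZVP//B3LYP-D3(BJ)/def2-SVP in the gas phase that comes to 20.0 kcal/mol.

From where else can that count begin? The same saddle point carries a barrier in electronic energy above the complex of the two partners at ωB97M-V/def2-TZVP//B3LYP-D3(BJ)/def2-SVP in the gas phase that comes to 23.0 kcal/mol. How far apart do the two starting points lie on the level that supplied the geometries? In the calculation, counted from the complex of the two partners the barrier in electronic energy at B3LYP-D3(BJ)/def2-SVP in the gas phase is 6.1 kcal/mol higher than counted from the separated molecules. The depth of the complex is no sharp number here: in a double-zeta basis close partners borrow each other's basis functions, and that lowers both the complex and the transition state by a few kcal/mol against the separated molecules.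

What becomes of the count from the separated molecules when the structures stay as they are and only the method for their energies changes? Set side by side, the barrier in electronic energy above the separated molecules in the gas phase, always with the saddle point and the minima on both sides as optimised at B3LYP-D3(BJ)/def2-SVP, comes to 13.0 kcal/mol at B3LYP-D3(BJ)/def2-SVP, 18.6 kcal/mol at B3LYP-D3(BJ)/def2-TZVP, 20.6 kcal/mol at M06-2X/def2-TZVP, 15.9 kcal/mol at ωB97X-D/def2-SVP and 20.0 kcal/mol at ωB97M-V/def2-TZVP.

How does each of these stand against the level that made the geometries? Taking the same functional with the other basis set, in electronic energy in the gas phase, the change from B3LYP-D3(BJ)/def2-SVP to B3LYP-D3(BJ)/def2-TZVP//B3LYP-D3(BJ)/def2-SVP raises the barrier, counted from the separated molecules, by 5.6 kcal/mol. Keeping the basis set and taking another functional, in electronic energy in the gas phase, the change from B3LYP-D3(BJ)/def2-SVP to ωB97X-D/def2-SVP//B3LYP-D3(BJ)/def2-SVP raises the barrier, counted from the separated molecules, by 2.9 kcal/mol. One further comparison remains: in electronic energy in the gas phase, the change from B3LYP-D3(BJ)/def2-SVP to M06-2X/def2-TZVP//B3LYP-D3(BJ)/def2-SVP raises the barrier, counted from the separated molecules, by 7.6 kcal/mol.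

Where does the step lead, once the ring has closed?

The step has a reaction energy in electronic energy between the minima at the two ends of the path at ωB97M-V/def2-TZVP//B3LYP-D3(BJ)/def2-SVP in the gas phase that comes to -34.1 kcal/mol.

The same step shows a reaction energy in electronic energy between the minima at the two ends of the path at B3LYP-D3(BJ)/def2-SVP in the gas phase that comes to -30.4 kcal/mol.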